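The first thought on seeing `C/[N+:3]([CH2-:7])=[CH:2]\C.C[C:6](C)=[CH:8]C(F)F>>C[N:3]1[CH2:7][C@@H:8](C(F)F)[C:6](C)(C)[C@@H:2]1C` goes to the ends of the two molecules that have to meet. The step drawn here, read from left to right, is a 1,3-dipolar cycloaddition of an azomethine ylide to an alkene. Partner A is `[CH2-:7]/[N+:3](C)=[CH:2]/C`, which bears C2, N3 and C7, and partner B is `C[C:6](C)=[CH:8]C(F)F`, which bears C6 and C8. C7 is a bare methylene end on N3, and C2 bears one methyl group. C6 bears two methyl groups, and C8 bears the difluoromethyl group. Two bonds form, C2-C6 and C7-C8, and the product is a ring of five atoms with N3 in it, so C6-C8 and C2-N3 drop to single bonds.

The forecaster reasoned that the difluoromethyl group would pull electron density and, probably mistakenly, that this would make C8 the electrophilic end of the alkene, which in the usual picture is C6. It thought that the two methyl groups on C6 would donate electron density. It expected C7 to carry the largest share of the negative charge on the ylide and to reach toward C8. The forecaster concluded that C7-C8 should be the well-advanced bond at the transition state. The forecaster reasoned that C2-C6 would lag because it would have to join two substituted carbons. That bond was expected to stay long and only weakly engaged.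

The forecaster argued that an alkene with no carbonyl or nitrile group should need a taller barrier than an activated one. It reasoned that the carbon with two methyl groups would resist pyramidalization. It judged that a reactive, charge-separated ylide should keep the climb from getting steep. The forecaster assumed that organizing the two molecules would cost entropy. It inferred its barrier from these points, counted from the complex of the two molecules. The forecaster concluded that the transition state would be early and would resemble the approaching molecules more than the ring.

Now to the calculation. It locates a saddle point with a single imaginary frequency of 163i cm-1. The reacting atoms there form a ring of five atoms, on the exo path. Take C2-C6 to begin with. The optimised structure has a C2-C6 distance of 2.63 Å at the transition state. The forecast of 2.55 Å for C2-C6 is 0.08 Å shorter than the calculated value and counts as a hit. At the methylene end the structure shows a C7-C8 distance of 2.58 Å. The forecast of 2.20 Å for C7-C8 is 0.38 Å shorter than the calculated value. The finished ring has a C2-C6 distance of 1.59 Å at the product end of the path and a C7-C8 distance of 1.54 Å.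

How far have the bonds come in electronic terms? Charges are IAO charges and bond orders are Wiberg bond orders in the IAO basis, at B3LYP-D3(BJ)/def2-SVP. The two new links show a C2-C6 bond order of 0.18 at the transition state and a C7-C8 bond order of 0.18. The bonds inside the ylide and the alkene show a C2-N3 bond order of 1.33, a C7-N3 bond order of 1.34 and a C6-C8 bond order of 1.64. C2-C6 has covered 17% of the way to its product bond order, and C7-C8 has covered 16% of the way to its product bond order. The guess that C7-C8 would be well ahead of C2-C6 does not hold, as the two are about level. On average the two forming bonds stand at 17% of their change in bond order. The blind forecast that the transition state would be early holds: this is an early transition state.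

Charge crosses between the two molecules as well: partner A has given up 0.15 e of charge at the transition state, and partner B has taken up 0.15 e of charge at the transition state. The frontier orbitals come next. The gap from the HOMO of partner A to the LUMO of partner B at B3LYP-D3(BJ)/def2-SVP, 3.6 eV, is smaller than the gap from the HOMO of partner B to the LUMO of partner A at B3LYP-D3(BJ)/def2-SVP, 7.4 eV.

What remains is the cost in energy. Energies are given in free energy (low modes after Grimme, 1 M) at PBE0-D3(BJ)/def2-TZVP//B3LYP-D3(BJ)/def2-SVP in the gas phase and a barrier is counted from the complex of the two partners, unless something else is named. Getting the two molecules into shape has its price, and the electronic distortion energy of partner B at B3LYP-D3(BJ)/def2-SVP in the gas phase, 4.7 kcal/mol, is larger than that of partner A, 3.3 kcal/mol. The pair then shows an electronic interaction energy of -14.4 kcal/mol between the two distorted partners at the transition state at B3LYP-D3(BJ)/def2-SVP in the gas phase. Over the whole step, the calculation puts a -55.2 kcal/mol reaction energy at PBE0-D3(BJ)/def2-TZVP//B3LYP-D3(BJ)/def2-SVP in the gas phase, in free energy (low modes after Grimme, 1 M), between the minima at the two ends of the path.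

The climb to the saddle point comes last. Level after level on the same structures (the saddle point and the minima on both sides, from B3LYP-D3(BJ)/def2-SVP), the barrier in free energy (low modes after Grimme, 1 M) above the complex of the two partners in the gas phase reads 4.5 kcal/mol at B3LYP-D3(BJ)/def2-SVP, 5.0 kcal/mol at ωB97M-V/def2-TZVP, 5.5 kcal/mol at ωB97X-D/6-311+G(d,p), 6.3 kcal/mol at ωB97X-D/def2-TZVP and 3.9 kcal/mol at PBE0-D3(BJ)/def2-TZVP. The blind forecast of 17.0 kcal/mol for the barrier in free energy (low modes after Grimme, 1 M) above the complex of the two partners at PBE0-D3(BJ)/def2-TZVP//B3LYP-D3(BJ)/def2-SVP in the gas phase lies 13.1 kcal/mol over the calculated value.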